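Picture what the forecaster had in front of it: the structures, the bonds that change, the level and the medium. It saw no number of the calculation, and you will follow it on those same terms.

Here is the reaction as drawn: `Cl[C:9]([CH:7]=[CH2:1])=[CH2:6].Fc1cccc(C[CH:2]=[O:4])c1>>Fc1cccc(C[C@H:2]2[CH2:6][C:9](Cl)=[CH:7][CH2:1][O:4]2)c1`. As drawn, from left to right, this step is a hetero-Diels-Alder reaction of a diene with a heterodienophile. Partner A is `[CH2:1]=[CH:7][C:9](=[CH2:6])Cl`, which bears C1, C6, C7 and C9, and partner B is `[O:4]=[CH:2]Cc1cccc(F)c1`, which bears C2 and O4.

Read the drawing with me. C6 is the end of partner A next to C9, which bears the chlorine, and C1 is the opposite end. C2 is the aldehyde carbon, and it carries a methylene group linked to a fluorinated benzene ring. Two bonds form, C6-C2 and C1-O4, closing a ring of six atoms that holds O4, C2, C6, C9, C7 and C1. C6-C9 and C7-C1 drop to single bonds, C9-C7 rises to a double bond, and C2-O4 drops to a single bond.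

How high a barrier would someone guess from the drawing alone? The forecaster reasoned that the chlorine on C9 should leave the diene less nucleophilic than a plain alkyl diene. It expected a slow reaction with an aldehyde of this plain kind. The forecaster argued that bringing two molecules together should add an entropic cost to the free-energy barrier.

And which of the two new bonds would be the shorter at the transition state? The forecaster reasoned that C2 was more electrophilic than O4, so C6-C2 should be the shorter bond and C1-O4 should stay stretched. The forecaster concluded that the advance of C6-C2 would make the transition state central overall.

Now open the calculation and take one question at a time. How long is the carbon-carbon contact? The optimised structure has C6-C2 at 2.03 Å at the transition state. Concerning this bond, the forecast of 2.15 Å for C6-C2 is 0.12 Å longer than the calculated value and counts as a hit. And C1-O4? Here the calculation finds C1-O4 at 2.07 Å. The forecast of 2.45 Å for C1-O4 is 0.38 Å longer than the calculated value. For scale, look at the finished ring, with C6-C2 at 1.53 Å at the product end of the path and C1-O4 at 1.41 Å.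

Lengths are one measure; bond orders are another. The charges are IAO charges and the bond orders are of Wiberg's kind, in the IAO basis, at B3LYP-D3(BJ)/def2-SVP. In the computed structure you find C6-C2 with a bond order of 0.48 at the transition state and C1-O4 with a bond order of 0.33. C6-C2 stands at 49% of its change in bond order, and C1-O4 stands at 34% of its change in bond order. The two forming bonds have made 41% of their change in bond order on average.

What of the bonds already present in the partners? Inside partner A the calculation has C9-C7 with a bond order of 1.37, C6-C9 with a bond order of 1.39 and C7-C1 with a bond order of 1.50. The carbonyl of partner B carries C2-O4 with a bond order of 1.45.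

Now stand back and take the transition state as a whole. The blind forecast that the transition state would be central holds: this is a central transition state. And the path? The path runs in one stage.

You can turn to the energies next. The level is ωB97M-V/def2-TZVP//B3LYP-D3(BJ)/def2-SVP in the gas phase, the energies are given in free energy (harmonic, 1 atm) and a barrier is counted from the separated molecules, unless something else is named. What do the frontier orbitals of the two partners offer? The calculation has a gap of 5.8 eV from the HOMO of partner A to the LUMO of partner B at B3LYP-D3(BJ)/def2-SVP, and beside it a gap of 5.6 eV from the HOMO of partner B to the LUMO of partner A at B3LYP-D3(BJ)/def2-SVP.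

What does it cost to bring the partners into their transition-state shapes, and what comes back from their contact? The 25.8 kcal/mol of electronic energy to distort partner A, the 14.7 kcal/mol of electronic energy to distort partner B and the electronic interaction energy of -23.1 kcal/mol between them add up to the barrier of 17.4 kcal/mol in electronic energy above the separated molecules at B3LYP-D3(BJ)/def2-SVP in the gas phase.

What about the two ends of the step? The calculation assigns it a reaction energy of -9.5 kcal/mol in free energy (harmonic, 1 atm) between the separate, relaxed molecules of the two sides at ωB97M-V/def2-TZVP//B3LYP-D3(BJ)/def2-SVP in the gas phase.

So how high is the pass in free energy? Level after level on the same structures (the saddle point and the minima on both sides, from B3LYP-D3(BJ)/def2-SVP), the barrier in free energy (harmonic, 1 atm) above the separated molecules in the gas phase reads 33.6 kcal/mol at B3LYP-D3(BJ)/def2-SVP, 40.1 kcal/mol at M06-2X/def2-TZVP, 31.7 kcal/mol at PBE0-D3(BJ)/def2-SVP, 36.9 kcal/mol at ωB97X-D/def2-SVP and 39.8 kcal/mol at ωB97M-V/def2-TZVP. The blind forecast of 36.5 kcal/mol for the barrier in free energy (harmonic, 1 atm) above the separated molecules at ωB97M-V/def2-TZVP//B3LYP-D3(BJ)/def2-SVP in the gas phase lies 3.3 kcal/mol under the calculated value.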